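`CO[C@@H:6]1[C:1](=O)[CH:5]=[C:4]1OC(F)(F)F`

A methoxy group and one hydrogen sit on C6 of `CO[C@@H:6]1[C:1](=O)[CH:5]=[C:4]1OC(F)(F)F`, and a trifluoromethoxy group sits on C4, the neighbouring carbon. The skeleton is a ring of four carbon atoms that holds a ketone and one double bond. With the labels on, `CO[C@@H:6]1[C:1](=O)[CH:5]=[C:4]1OC(F)(F)F` gives the order round the ring. C1 is the ketone carbon, joined to C5 and to C6. C5 carries one hydrogen and is double-bonded to C4. C4 is joined to C6, which is the one saturated carbon of the ring and is drawn with a defined configuration. So the two oxygen groups stand on adjacent carbons, and the methoxy-bearing carbon is the one attached directly to the ketone carbon. The whole change is written `CO[C@@H:6]1[C:1](=O)[CH:5]=[C:4]1OC(F)(F)F>>CO/[CH:6]=[C:4](/OC(F)(F)F)[CH:5]=[C:1]=O`. C1-C6 breaks, and that opens the ring. In the same step C1-C5 rises to a double bond, C4-C6 rises to a double bond, and C5-C4 drops to a single bond. No atom enters or leaves, and no new pair of atoms is joined. The product, `CO/[CH:6]=[C:4](\[CH:5]=[C:1]=O)OC(F)(F)F`, is an open chain of the same four carbons, running C6, C4, C5, C1. At one end stands C1, still holding its oxygen, with C5 and its hydrogen beside it. The trifluoromethoxy group stays on C4, which is now an inner carbon of the chain. The methoxy group and the hydrogen stay on C6, at the other end of the chain, and C6 is no longer a stereocentre. As drawn, this reaction is an electrocyclic ring opening of a cyclobutenone to a vinylketene; a card of that class is counted over 35 such reactions that we have computed ourselves, each with a path that joins its two ends; all of them have a group bound through O, N, S or Se as their varied group, and have 12 to 16 non-hydrogen atoms in all. The level is ωB97M-V/def2-TZVP//B3LYP-D3(BJ)/def2-SVP in the gas phase, the energies are electronic, and a barrier counts from the minimum at the reactant end of the path. The card's median barrier is 28.8 kcal/mol, and eight of ten of its barriers lie between 22.3 kcal/mol and 35.6 kcal/mol. With each member left out in turn, the median of the others misses its barrier by 4.4 kcal/mol on the mean and comes within two kcal/mol for 31% of them. Left out in its turn, this reaction is given 28.7 kcal/mol. Computed for this reaction itself, the barrier is 34.7 kcal/mol. Among the card's barriers this one lies inside the span that holds eight of ten. The estimate missed by 6.0 kcal/mol, too low; that is larger than the card's mean error of 4.4 kcal/mol. At the saddle point, for C1-C6 eight of ten of the card's reactions have 2.11 Å to 2.20 Å, the card estimates 2.16 Å, and the calculation gives 2.12 Å. The saddle point is central, judged by how far the bond changes have come.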